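`FC(F)[C:8]#[N+:3][S-:2].COC(=O)[C:9](SC)=[CH2:6]`

The groups beside the reacting atoms can be read directly from the drawing: a difluoromethyl group sits on C8 of a nitrile sulfide, while a methyl ester group and a methylthio group share C9 of an alkene whose other end, C6, is a methylene end. The reaction as drawn is `FC(F)[C:8]#[N+:3][S-:2].COC(=O)[C:9](SC)=[CH2:6]>>COC(=O)[C@:9]1(SC)[C:8](C(F)F)=[N:3][S:2][CH2:6]1`. In the partner `FC(F)[C:8]#[N+:3][S-:2]`, a triple bond joins C8 to N3, which bears a formal positive charge, and N3 is joined in turn to S2, which bears a formal negative charge. The two ends of this three-atom chain are C8 and S2. The partner `[CH2:6]=[C:9](SC)C(=O)OC` brings the double bond between C9 and C6, with both substituents on C9 and two hydrogens on C6.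

The drawing pairs the ends of the chain with the ends of the double bond: C8 is joined to C9, and S2 is joined to C6, so a ring closes. The carbon bearing the difluoromethyl group thus comes to stand next to the carbon bearing the ester and methylthio groups, and the sulfur of the chain ends up on the methylene carbon. In the product `COC(=O)[C@@:9]1(SC)[CH2:6][S:2][N:3]=[C:8]1C(F)F`, the five ring atoms are C9, C8, N3, S2 and C6, in that order around the ring. A double bond remains between C8 and N3, neither formal charge remains, and C9 is a stereocentre, drawn as one enantiomer.

No structure was relaxed in a solvent: each number there rests on single points at the gas-phase geometries and is set against the gas phase; energies are electronic, at B3LYP-D3(BJ)/def2-SVP, the barrier counted from the complex of the two partners; 0.5 kcal/mol or less counts as about the same. The calculation gives this step a barrier of 9.0 kcal/mol in the gas phase. The sulfur of the methylthio group stands outside the bonds that change. In the conductor-like model acetonitrile raises the barrier by 0.2 kcal/mol and toluene raises it by 0.1 kcal/mol: both count as about the same as in the gas phase. The methyl ester group and the methylthio group stay on C9 in the product. In SMD acetonitrile raises the barrier by 0.6 kcal/mol and toluene raises it by 0.7 kcal/mol. The difluoromethyl group stays on C8 in the product. Between the conductor-like model and SMD the barrier differs most for toluene: by 0.6 kcal/mol, SMD's being the higher. Charges are IAO charges. The labelled atoms are, as drawn, C8, N3 and S2 of the nitrile sulfide and C9 and C6 of the alkene; C8-C9 and S2-C6 form, C8-N3 drops to a double bond, and C9-C6 drops to a single bond. The labelled atoms bear 0.23 e more charge, whatever its sign, at the transition state than at the reactant end of the path. Take 100 steps computed alike whose labelled atoms bear over 0.10 e more charge, signs aside, at the transition state: acetonitrile in the conductor-like model lowers the barrier in 64 of them, leaves it about the same in 20 and raises it in 16; this step is among the 20 with about the same barrier; in SMD acetonitrile raises this step's barrier.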